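`C=[C:1]=[C:8](N)[CH:3](O)[CH:2]=O`

Student: In this rearrangement the formyl group seems to hop from one carbon to another; how do I follow that along the path?

Tutor: Begin with the bonds. C1-C2 forms and C3-C2 breaks. Now the structures. The reactant is `C=[C:1]=[C:8](N)[CH:3](O)[CH:2]=O`, and the product is `C=[C:1]([CH:2]=O)/[C:8](N)=[CH:3]\O`. In the reactant C2 is the carbon of the aldehyde group, and it is bonded to C3, the carbon that carries the hydroxyl group. C3 is bonded to C8, which carries the amino group, and C8 is doubly bonded to C1, the middle carbon of the allene unit. In the product the aldehyde carbon C2 sits on C1. The two bonds in between change as well. C8-C3 rises to a double bond. C8-C1 drops to a single bond. The outer methylene end of the allene stays doubly bonded to C1 in both drawings.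

Count the atoms that take part: C1, C8, C3 and C2. At the transition state the reacting atoms form a ring of four atoms, with C2 held between the carbon it leaves and the carbon it joins.

That leaves several questions. Where on the path does the transition state lie? How high is it? How do the lengths of C1-C2 and C3-C2 stand at the points on either side of it?

Two conventions are needed for the walk. For the bonds, charges are IAO charges and bond orders are Wiberg bond orders in the IAO basis. For the heights, energies are given in electronic energy at B3LYP-D3(BJ)/def2-SVP in the gas phase, unless something else is named, and a barrier is counted from the minimum at the reactant end of the path.

Start on the reactant side of the summit and look at the aldehyde carbon C2 and its two partners, C3 and C1: at 25% of the stretch of the path in which the bonds change the electronic energy at B3LYP-D3(BJ)/def2-SVP in the gas phase is 36.4 kcal/mol above the minimum at the reactant end of the path, with C1-C2 at 2.09 Å (bond order 0.26), C3-C2 at 1.68 Å (0.78).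

Next, the position of the summit. In the calculation, the transition state lies at 39% of the stretch of the path in which the bonds change. As a verdict on that position, judged by how far the bond changes have come, the transition state is central. On each of the two bonds there is a mark of its own. For the new bond, C1-C2 is half changed at 38% of the stretch of the path in which the bonds change. For the old one, C3-C2 is half changed at 42% of that stretch. As for the form of the whole route, the path runs in one stage.

Now go past the summit and look at the same three carbons again, asking what distance separates C2 from C3 and from C1 there: at 76% of the stretch of the path in which the bonds change the electronic energy at B3LYP-D3(BJ)/def2-SVP in the gas phase is 13.6 kcal/mol above the minimum at the reactant end of the path, with C1-C2 at 1.55 Å (bond order 0.92), C3-C2 at 2.45 Å (0.09).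

What remains is the height of the summit itself. The path's own level gives a barrier in electronic energy above the minimum at the reactant end of the path at B3LYP-D3(BJ)/def2-SVP in the gas phase that comes to 45.5 kcal/mol. A single-point energy on the same geometries yields a barrier in electronic energy above the minimum at the reactant end of the path at ωB97M-V/def2-TZVP//B3LYP-D3(BJ)/def2-SVP in the gas phase that comes to 46.8 kcal/mol.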